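How can one saddle point have several barriers, and which of them is the barrier of this step?

Start with the ring of atoms in which the bonds change, and read it off the reaction as drawn: `CN(C)C(=O)C[N+:1]([B-:7](F)(F)[CH2:3][CH:5]=[CH2:2])=[CH2:9]>>CN(C)C(=O)C[N:1]([B:7](F)F)[CH2:9][CH2:2][CH:5]=[CH2:3]`. Six atoms make up that ring: B7, N1, C9, C2, C5 and C3. On the left, B7 bears two fluorines and a formal negative charge, and N1 bears a formal positive charge. N1 is doubly bonded to C9 and also carries the methylene group that leads to the dimethylamide group. C3 ties the allyl chain to B7, and the chain has its double bond between C5 and C2. On the right, C9 is bonded to C2, the double bond lies between C5 and C3, and B7 stays on N1, with neither atom carrying a formal charge.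

As drawn, from left to right, this step is a transfer of the allyl group from boron to the imine carbon within the adduct of an allylborane with an imine, over a ring of six, giving an aminoborane.

So C2-C9 forms and C3-B7 breaks. C5-C3 rises to a double bond, C2-C5 drops to a single bond, and N1-C9 drops to a single bond as well. At the saddle point, the six atoms lie roughly as in the chair form of cyclohexane, not as in its boat form.

Now your question. A barrier quoted as a number carries a kind of energy, a zero, a level and a medium with it. How high is this saddle point once those are fixed? Does the height move when the level changes? Does it move when a continuum solvent comes in?

Let us fix the convention: unless something else is named, an energy here is an electronic energy at ωB97M-V/def2-TZVP on geometries from B3LYP-D3(BJ)/def2-SVP in the gas phase and a barrier is counted from the reactant at its lowest located minimum. The calculation gives this step a barrier that comes to 6.9 kcal/mol above the reactant at its lowest located minimum, in electronic energy at ωB97M-V/def2-TZVP//B3LYP-D3(BJ)/def2-SVP in the gas phase.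

Next, hold the geometries still and vary the level alone. On the geometries optimised at B3LYP-D3(BJ)/def2-SVP, the saddle point's and those of the minima on both sides, the barrier in electronic energy above the reactant at its lowest located minimum in the gas phase comes to 4.2 kcal/mol at B3LYP-D3(BJ)/def2-SVP, 3.6 kcal/mol at B3LYP-D3(BJ)/6-31G(d), 4.4 kcal/mol at M06-2X/6-31G(d), 2.8 kcal/mol at PBE0-D3(BJ)/def2-TZVP and 6.9 kcal/mol at ωB97M-V/def2-TZVP.

The geometries came from one of these levels, and the others can be measured against it. Taking the shifts one at a time, with B3LYP-D3(BJ)/def2-SVP as the reference, B3LYP-D3(BJ)/6-31G(d)//B3LYP-D3(BJ)/def2-SVP moves the barrier, counted from the reactant at its lowest located minimum, by no more than 0.6 kcal/mol, in electronic energy in the gas phase: the two values count as about the same. Next, with B3LYP-D3(BJ)/def2-SVP as the reference, M06-2X/6-31G(d)//B3LYP-D3(BJ)/def2-SVP moves the barrier, counted from the reactant at its lowest located minimum, by no more than 0.2 kcal/mol, in electronic energy in the gas phase: the two values count as about the same. Then with B3LYP-D3(BJ)/def2-SVP as the reference, PBE0-D3(BJ)/def2-TZVP//B3LYP-D3(BJ)/def2-SVP gives a barrier, counted from the reactant at its lowest located minimum, that is 1.4 kcal/mol lower, in electronic energy in the gas phase.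

What happens to the barrier when a continuum solvent is added? Two solvents, each in two continuum models, give four comparisons. Going from the gas phase to a conductor-like polarizable continuum model of acetonitrile at B3LYP-D3(BJ)/def2-SVP, in electronic energy, moves the barrier, counted from the reactant at its lowest located minimum, by 0.6 kcal/mol: the two values count as about the same. With the other model of that solvent, going from the gas phase to the SMD (solvation model based on density) continuum model of acetonitrile at B3LYP-D3(BJ)/def2-SVP, in electronic energy, moves the barrier, counted from the reactant at its lowest located minimum, by 0.8 kcal/mol: the two values count as about the same. For the second solvent, going from the gas phase to a conductor-like polarizable continuum model of toluene at B3LYP-D3(BJ)/def2-SVP, in electronic energy, moves the barrier, counted from the reactant at its lowest located minimum, by 0.4 kcal/mol: the two values count as about the same. With its other model, going from the gas phase to the SMD (solvation model based on density) continuum model of toluene at B3LYP-D3(BJ)/def2-SVP, in electronic energy, moves the barrier, counted from the reactant at its lowest located minimum, by 0.3 kcal/mol: the two values count as about the same.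

Where does the step lead? The step has a reaction energy of -23.7 kcal/mol between the minima at the two ends of the path, in electronic energy at B3LYP-D3(BJ)/def2-SVP in the gas phase. The path shows a reaction energy of -25.3 kcal/mol between the minima at the two ends of the path, in electronic energy at ωB97M-V/def2-TZVP//B3LYP-D3(BJ)/def2-SVP in the gas phase.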